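Let us begin with what sits on the reacting atoms in `C/[C:9](=[N:7]\C1CC1)[N-:5][N+:1]#[C:8]C1CC1>>C[c:9]1[n:7](C2CC2)[c:8](C2CC2)[n:1][n:5]1`. C9 carries a methyl group and is drawn with a double bond to N7, and N7 carries a cyclopropyl group. C9 is also bonded to N5, the atom with the formal negative charge. N5 is bonded to N1, the atom with the formal positive charge, and N1 is drawn with a triple bond to C8, which carries the second cyclopropyl group. So each end of the chain bears a cyclopropyl group, and the methyl group stands on C9 in the middle.

The step drawn here, read from left to right, is a ring closure of an N-imidoyl nitrile imine to a 4H-1,2,4-triazole.

The product is drawn with a five-membered ring of three nitrogens and two carbons. We need one new bond for that, C8-N7, and the drawing shows no bond breaking. Three further bonds change order as they end up in the ring: N5-C9, drawn single on the left, C8-N1, drawn triple, and C9-N7, drawn double.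

That leaves us with several open questions. How close are C8 and N7 at the saddle point? How far has the new bond come, and what has happened meanwhile to those three ring bonds? Does the charge on either end of the new bond change on the way there? How high is the climb, and where does the step end?

We take the distance to begin with. The optimised structure has a C8-N7 distance of 2.47 Å at the transition state, against a C8-N7 distance of 1.38 Å at the product end of the path.

Now for the bonding, where by bond order is meant the Wiberg bond order in the IAO basis, by charge the IAO charge, at B3LYP-D3(BJ)/def2-SVP. The new link shows a C8-N7 bond order of 0.18 at the transition state, and C8-N7 stands at 11% of its change in bond order. Around the forming ring, the same structure has an N5-C9 bond order of 1.15, a C8-N1 bond order of 2.18 and a C9-N7 bond order of 1.69. The transition state is early.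

Next we look at the two ends of the new bond. The calculation assigns a charge of 0.04 e on C8 at the reactant end of the path and a charge of 0.10 e on C8 at the transition state. For the other end, it assigns a charge of -0.37 e on N7 at the reactant end of the path and a charge of -0.35 e on N7 at the transition state.

Now we turn to the energies, and here the level is ωB97M-V/def2-TZVP//B3LYP-D3(BJ)/def2-SVP in the gas phase, energies are told in free energy (harmonic, 1 M) and a barrier is measured from the reactant at its lowest located minimum, save where something else is named. The climb to the saddle point comes out as a 3.2 kcal/mol barrier at ωB97M-V/def2-TZVP//B3LYP-D3(BJ)/def2-SVP in the gas phase, in free energy (harmonic, 1 M), above the reactant at its lowest located minimum.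

And the end of the step? The ring closure comes out with a -58.5 kcal/mol reaction energy at ωB97M-V/def2-TZVP//B3LYP-D3(BJ)/def2-SVP in the gas phase, in free energy (harmonic, 1 M), between the reactant and the product, each at its lowest located minimum.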